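`FC(F)(F)[C:4]1=[C:9](c2ccccn2)[CH2:1][N:5]=[N:8][CH2:6]1>>FC(F)(F)[C:4]([C:9](c1ccccn1)=[CH2:1])=[CH2:6].[N:5]#[N:8]`

`FC(F)(F)[C:4]1=[C:9](c2ccccc2Cl)[CH2:1][N:5]=[N:8][CH2:6]1>>FC(F)(F)[C:4]([C:9](c1ccccc1Cl)=[CH2:1])=[CH2:6].[N:5]#[N:8]`

Each of the two reactions drawn here, read from left to right, is a retro-Diels-Alder loss of dinitrogen from a 3,6-dihydropyridazine to a diene.

One thing differs between the two structures: the aryl group on C9. The 2-pyridyl member carries a pyridine ring there, joined through the carbon next to the ring nitrogen. The 2-chlorophenyl member carries a benzene ring with a chlorine on the carbon next to the point of attachment. Everything else is drawn alike. Each molecule is a six-membered ring made of C1, C9, C4, C6, N8 and N5. C1 and C6 are methylene carbons, N5 and N8 are joined by a double bond, C4 and C9 are joined by a double bond, and C4 bears a trifluoromethyl group.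

In both members two bonds break, C1-N5 and C6-N8, and this takes the two nitrogens out of the ring. No bond forms between atoms that were apart. In the carbon chain that remains, C1-C9 rises to a double bond, C4-C6 rises to a double bond, and C9-C4 drops to a single bond. N8-N5 becomes a triple bond. The varied group stands on C9, an atom that keeps all its neighbours. C9 is bonded directly to C1, one of the two carbons that lose a bond to nitrogen. The products are dinitrogen and an open-chain diene with methylene ends at C1 and C6.

Both members' barriers are counted from the reactant at its lowest located minimum; electronic energy and the level B3LYP-D3(BJ)/def2-SVP apply to every barrier here; gaps of 1.0 kcal/mol or less are left uncalled; the geometries come from the gas phase for both media.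

The barriers in the gas phase are 13.0 kcal/mol for the 2-pyridyl member and 10.8 kcal/mol for the 2-chlorophenyl member: the 2-chlorophenyl member has the lower barrier, by 2.2 kcal/mol.

The 2-pyridyl member's barrier stands at 13.1 kcal/mol and the 2-chlorophenyl member's at 12.1 kcal/mol in a conductor-like polarizable continuum model of acetonitrile; at 1.0 kcal/mol apart the two are too close to call.

Between the gas phase and the conductor-like model of acetonitrile the two barriers move by +0.1 kcal/mol (the 2-pyridyl member) and +1.3 kcal/mol (the 2-chlorophenyl member); the gap, the 2-chlorophenyl member's barrier less the 2-pyridyl member's, goes from -2.2 kcal/mol to -1.0 kcal/mol: a move of 1.2 kcal/mol.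

Across 315 counted pairs of 253 reactions in this class, the sizes of the moves have these medians: 1.9 kcal/mol for a barrier, 0.4 kcal/mol for a gap; for eight of ten gaps the move is 0.8 kcal/mol or less; of the 144 pairs with a called gap in the gas phase the order is the same in the conductor-like model of acetonitrile for 124, the other way round for 1 and too close to call for 19; the class's count takes in this pair too.

With a further pair of the class in view, the gap in the conductor-like model of acetonitrile is usually found within 0.8 kcal/mol of the gap in the gas phase; against a gap's 0.4 kcal/mol, a barrier's own median move is 1.9 kcal/mol: twice as much or more; the 0.8 kcal/mol comes from the spread of the gaps' moves and says nothing of the error of the continuum model.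

The gap of this pair moves by 1.2 kcal/mol, which lies beyond the 0.8 kcal/mol that covers eight cases of ten; and the order that is called in the gas phase cannot be called in the conductor-like model of acetonitrile.

How often such an estimate holds was counted on some computed cases of the class; for further cases it may hold less often.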